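The forecaster saw the drawn structures and the bonds that change, and it saw no number of the calculation. The step as drawn is `C=CC[C@H]1C[C@H:6]2[N:9]=[N:3][C@:5]1(C)[N:1]=[N:7]2>>C=CC[C@H]1C[CH:6]=[N:9][N:3]=[C:5]1C.[N:7]#[N:1]`. As drawn, from left to right, this step is a retro-Diels-Alder loss of dinitrogen from the bicyclic adduct of an azine and an alkene. The reactant is a bicycle with two bridgehead carbons, C5 and C6. Three bridges of two atoms each join them: the nitrogen pair N1 and N7, the nitrogen pair N3 and N9, and a pair of carbons, of which the one next to C5 carries an allyl group. C5 bears a methyl group and C6 bears a hydrogen. The bonds C5-N1 and N7-C6 break, and the N1-N7 unit leaves as dinitrogen. C5-N3 rises to a double bond, C6-N9 rises to a double bond, and N9-N3 drops to a single bond. The six-membered ring that remains holds C5, N3, N9, C6 and the two carbons of the third bridge.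

From these structures the forecaster reasoned that the new nitrogen-nitrogen triple bond and the two carbon-nitrogen double bonds should make the step strongly exothermic. It concluded that the transition state should therefore come early. The forecaster judged that an adduct of this kind should shed dinitrogen readily, and it guessed a figure for the barrier from that judgement. The forecaster expected both breaking bonds to stretch by an amount that suits an early saddle point. The forecaster reasoned that the methyl group on C5 would weaken C5-N1, and it expected that bond to end up the longer of the two.

How high is the climb? In what comes next, energies are given in electronic energy at ωB97M-V/def2-TZVP//B3LYP-D3(BJ)/def2-SVP in the gas phase, unless something else is named, and a barrier is counted from the minimum at the reactant end of the path. The calculation finds a 12.1 kcal/mol barrier in electronic energy above the minimum at the reactant end of the path at ωB97M-V/def2-TZVP//B3LYP-D3(BJ)/def2-SVP in the gas phase. The blind forecast of 20.0 kcal/mol for the barrier in electronic energy above the minimum at the reactant end of the path at ωB97M-V/def2-TZVP//B3LYP-D3(BJ)/def2-SVP in the gas phase lies 7.9 kcal/mol over the calculated value. For the whole step it has a -37.0 kcal/mol reaction energy in electronic energy between the minima at the two ends of the path at ωB97M-V/def2-TZVP//B3LYP-D3(BJ)/def2-SVP in the gas phase.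

The geometry starts from the optimised reactant, which has C5-N1 measuring 1.49 Å at the reactant end of the path and N7-C6 measuring 1.48 Å. How long are the breaking bonds at the saddle point? The bridgehead that bears the methyl group shows C5-N1 measuring 1.83 Å at the transition state. The forecast of 2.10 Å for C5-N1 is 0.27 Å longer than the calculated value. The bridgehead that bears the hydrogen shows N7-C6 measuring 1.80 Å. The forecast of 2.02 Å for N7-C6 is 0.22 Å longer than the calculated value.

Bond orders are Wiberg bond orders in the IAO basis and charges are IAO charges, at B3LYP-D3(BJ)/def2-SVP. The leaving pair starts out with a charge of -0.12 e on N1 at the reactant end of the path and a charge of -0.11 e on N7. The same pair then carries a charge of -0.06 e on N1 at the transition state and a charge of -0.05 e on N7. The bridgeheads start out with a charge of 0.15 e on C5 at the reactant end of the path and a charge of 0.02 e on C6, and they then carry a charge of 0.16 e on C5 at the transition state and a charge of 0.02 e on C6.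

Now the bonds themselves. The two that break stand at C5-N1 with a bond order of 0.55 and N7-C6 with a bond order of 0.57. The two bonds from the bridgeheads into the remaining nitrogen bridge have C5-N3 with a bond order of 1.26 and C6-N9 with a bond order of 1.28. The nitrogen pair of that bridge has N9-N3 with a bond order of 1.54, and the leaving pair has N1-N7 with a bond order of 2.34. Along the path the bonds change in one stage. Along the path C5-N1 and N7-C6 change together, with a synchronicity of 0.98 at the transition state. How far has each breaking bond come? C5-N1 stands at 43% of its change in bond order at the transition state, and N7-C6 stands at 41% of its change in bond order. On average the two breaking bonds stand at 42% of their change in bond order. The blind forecast that the transition state would be early does not hold: this is a central transition state.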